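What happens in this step, bond by bond, and how high is its barrier?

Start with the drawing and the groups at its reacting atoms: `C[Si](C)(C)O/[C:2](=[CH:7]/[CH:1]=[CH2:3])[CH:5]=[CH2:8]>>C[Si](C)(C)O[C:2]1=[CH:5][CH2:8][CH2:3][CH:1]=[CH:7]1`. The step drawn here, read from left to right, is a 6 pi electrocyclic ring closure.

The reactant is an open chain of six carbons, running C3, C1, C7, C2, C5, C8. Three double bonds alternate with two single bonds along it: C3-C1, C7-C2 and C5-C8 are the double bonds, and C1-C7 and C2-C5 are the single bonds between them. The one substituent on the chain stands on C2, an inner carbon: a trimethylsilyloxy group, joined to C2 through its oxygen. The silicon atom carries three methyl groups, and the bonds of this group are the same on both sides of the reaction. Every other chain atom bears hydrogen alone: C3 and C8, the two ends, are methylene carbons, while C1, C7 and C5 each bear one hydrogen. The central double bond is drawn with C1 and C5 on the same side, so the two vinyl arms stand cis across C7-C2.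

In the step, C3-C8 forms, and this new bond closes the ring. Each of C3-C1, C7-C2 and C5-C8 drops to a single bond. Each of C1-C7 and C2-C5 rises to a double bond. What is new in the product, `C[Si](C)(C)O[C:2]1=[CH:5][CH2:8][CH2:3][CH:1]=[CH:7]1`, is the six-membered ring: C3 and C8 are now its two neighbouring methylene carbons, and C2 keeps the trimethylsilyloxy group on its double bond to C5.

On geometries from B3LYP-D3(BJ)/def2-SVP throughout: electronic energies in the gas phase, with barriers from the reactant at its lowest located minimum. This step's barrier is 31.0 kcal/mol at M06-2X/def2-TZVP and 30.6 kcal/mol at ωB97M-V/def2-TZVP: it moves by -0.4 kcal/mol. Among the 171 steps of its class computed alike the median move is -0.4 kcal/mol; between -1.0 kcal/mol and +0.2 kcal/mol lie eight of ten: this step lies inside that span. The class's median move, -0.4 kcal/mol, is small: what counts on a next step of this class computed alike is the allowance: the barrier at M06-2X/def2-TZVP with the median added came within 0.6 kcal/mol of the barrier at ωB97M-V/def2-TZVP in eight of ten or more of these steps. Held against this step: the sum, 30.6 kcal/mol, lies 0.0 kcal/mol from the barrier at ωB97M-V/def2-TZVP, 30.6 kcal/mol: inside the allowance.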